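`C=CC[N+:8](=[CH2:5])[O-:1].C1CC1[CH:6]=[CH2:4]>>C=CC[N:8]1[CH2:5][CH2:4][C@H:6](C2CC2)[O:1]1`

`C=CC[N+:8](=[CH2:5])[O-:1].COC[CH:6]=[CH2:4]>>C=CC[N:8]1[CH2:5][CH2:4][C@H:6](COC)[O:1]1`

The two reactions shown share their class: either one, taken from left to right as drawn, is a 1,3-dipolar cycloaddition of a nitrone to an alkene.

The two structures differ at a single place: the group on C6, a cyclopropyl ring in the cyclopropyl member and a methoxymethyl group in the methoxymethyl member. On the left-hand side of each reaction stand two molecules. One is the same nitrone in both members: N8 carries a formal positive charge and an allyl group, is double-bonded to the methylene carbon C5, and holds O1, which bears a formal negative charge. The other is a terminal alkene, with C4 as its methylene end and C6 as the carbon that bears the group. On the right-hand side stands one neutral molecule, a five-membered ring of N8, C5, C4, C6 and O1. Two bonds are new there in both members: C5-C4 forms and O1-C6 forms. C5-N8 drops to a single bond, C4-C6 drops to a single bond, and the formal charges on N8 and O1 are gone. The changed group is attached directly to C6, an atom whose bonds change, on either side: on the alkene carbon at the left, and on the ring carbon next to O1 at the right. In the methoxymethyl member a methylene carbon links C6 to the ether oxygen; in the cyclopropyl member a ring carbon of the three-membered ring stands on C6.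

Two reaction energies within 1.0 kcal/mol of each other are too close to call; otherwise the more negative one is named as the lower; the reaction energies compared are electronic ones, for the gas phase; right-hand side less left-hand side, taken between the separate, relaxed molecules of the two sides: that is either member's reaction energy; the structures of reactants and products were optimised once, at B3LYP-D3(BJ)/def2-SVP, and both levels use them.

Taken at B3LYP-D3(BJ)/def2-SVP, the reaction energy is -32.2 kcal/mol in the cyclopropyl member's case and -35.6 kcal/mol in the methoxymethyl member's; the difference comes to 3.4 kcal/mol, and the lower value belongs to the methoxymethyl member.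

The cyclopropyl member's reaction energy at ωB97M-V/def2-TZVP amounts to -36.3 kcal/mol, the methoxymethyl member's to -37.7 kcal/mol; the two differ by 1.4 kcal/mol, with the methoxymethyl member the lower.

Subtracting the cyclopropyl member's reaction energy from the methoxymethyl member's gives the energy of a formal exchange: the methoxymethyl member's reaction forwards, the cyclopropyl member's backwards.

The step from B3LYP-D3(BJ)/def2-SVP to ωB97M-V/def2-TZVP changes the reaction energy of the cyclopropyl member by -4.1 kcal/mol and that of the methoxymethyl member by -2.1 kcal/mol; the difference reads -3.4 kcal/mol at B3LYP-D3(BJ)/def2-SVP and -1.4 kcal/mol at ωB97M-V/def2-TZVP and so changes by 2.0 kcal/mol.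

For this class the count runs over 534 pairs, which draw on 643 reactions: a reaction energy shifts by 3.7 kcal/mol in the median, a difference by 0.8 kcal/mol (sizes only); eight in ten differences change by 1.6 kcal/mol at most; a lower member can be named at B3LYP-D3(BJ)/def2-SVP in 385 pairs: at ωB97M-V/def2-TZVP the same member is lower in 341, the other in 1, and the call is too close in 43; this pair is one of the pairs counted for the class.

If a pair is a new one of this class, estimate the difference at ωB97M-V/def2-TZVP by the one at B3LYP-D3(BJ)/def2-SVP; eight times out of ten the two lie within 1.6 kcal/mol; in 341 of the 385 ranked pairs the lower member stays the same; single reaction energies are shifted at least twice as much, 3.7 kcal/mol against 0.8 kcal/mol in the median; whether either level is right in itself, these counts do not say.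

In this pair the difference changes by 2.0 kcal/mol, outside the rule's 1.6 kcal/mol; at B3LYP-D3(BJ)/def2-SVP as at ωB97M-V/def2-TZVP, the lower reaction energy belongs to the methoxymethyl member.

How often such an estimate holds was counted on some computed cases of the class; for further cases it may hold less often.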